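In `CO[C:2]1=[CH:9][C@H:4]2[O:6][C:5](=O)[C@@H:3]1[C:1](C)=[C:11]2Br>>CO[c:2]1[cH:9][cH:4][c:11](Br)[c:1](C)[cH:3]1.O=[C:5]=[O:6]`, the bonds that have to be broken are C3-C5 and C4-O6. The step drawn here, read from left to right, is a retro-Diels-Alder loss of carbon dioxide from the bicyclic adduct of a 2-pyrone and an alkyne. The reactant is a bridged bicyclic ester in which every ring has six members. Its two bridgehead carbons are C3 and C4, each bearing one hydrogen, and three bridges of two atoms join them: the ester bridge C5-O6, with a carbonyl oxygen on C5, the carbon-carbon double bond C2-C9 and the carbon-carbon double bond C1-C11. A methoxy group sits on C2, a hydrogen on C9, a methyl group on C1 and a bromine atom on C11. The two products are carbon dioxide, built from C5, O6 and the carbonyl oxygen, and a trisubstituted benzene whose ring atoms are C2, C9, C4, C11, C1 and C3. No bond is new between atoms that stood apart in the reactant. O6-C5 rises to a double bond in carbon dioxide. C3-C2, C3-C1, C9-C4 and C4-C11, drawn single in the reactant, gain double-bond character in the benzene ring, while C2-C9 and C1-C11, drawn double, become ring bonds of that benzene. Electronic energies in the gas phase are used throughout; the two levels differ in how the energy is computed, not in the structures: the geometries are those of B3LYP-D3(BJ)/def2-SVP; a reaction energy is the difference between the separate, relaxed molecules of the two sides. This step's reaction energy reads -43.3 kcal/mol at B3LYP-D3(BJ)/def2-SVP and -48.7 kcal/mol at B3LYP-D3(BJ)/def2-TZVP, a shift of -5.4 kcal/mol. For this class (367 counted steps), the median shift is -5.2 kcal/mol and eight of ten fall between -6.1 kcal/mol and -4.8 kcal/mol; this step, one of those counted, lies inside that span. For a further step of this class, the reaction energy at B3LYP-D3(BJ)/def2-TZVP is estimated as the one at B3LYP-D3(BJ)/def2-SVP less 5.2 kcal/mol, allowing 0.9 kcal/mol, as far as that span reaches from the median; it is the shift's spread that the margin measures: how near either level comes to the true value is another matter. Worked on this step, -43.3 kcal/mol less 5.2 kcal/mol makes -48.5 kcal/mol, where B3LYP-D3(BJ)/def2-TZVP gives -48.7 kcal/mol; the difference, 0.2 kcal/mol, is inside the margin. This step's reaction energy is better taken from ωB97M-V/def2-TZVP, which on the same geometries gives -40.1 kcal/mol.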